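Start with the aldehyde `CN(C)C(=O)C[CH:7]=[O:4]`: the carbonyl carbon is C7, bonded to O4, and the neighbouring carbon is a methylene that carries the dimethylamide group. The diene `[CH2:3]=[CH:8][CH:2]=[CH2:1]` has no substituents at all. C3 and C1 are bare methylene ends, and C8 and C2 sit between them.

The step as drawn is `[CH2:3]=[CH:8][CH:2]=[CH2:1].CN(C)C(=O)C[CH:7]=[O:4]>>CN(C)C(=O)C[C@@H:7]1[CH2:3][CH:8]=[CH:2][CH2:1][O:4]1`.

The step drawn here, read from left to right, is a hetero-Diels-Alder reaction of a diene with a heterodienophile.

Two bonds have to form: C3-C7 forms at one end of the diene, and C1-O4 forms at the other. C7-O4 drops to a single bond in the same step. On the diene, C3-C8 drops to a single bond, C2-C1 drops to a single bond, and C8-C2 rises to a double bond. The product is a six-membered ring containing one oxygen, with the amide side chain still on C7. At the transition state, an exo one, the reacting atoms form a ring of six atoms.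

So how high is the barrier? One saddle point can carry several numbers, so which kind of energy does a given figure belong to, which level, and which medium?

We need a base line. Here the level is ωB97M-V/def2-TZVP//B3LYP-D3(BJ)/def2-SVP in the gas phase, energies are told in electronic energy and a barrier is measured from the separated molecules, save where something else is named. On that footing the calculation gives a 23.7 kcal/mol barrier at ωB97M-V/def2-TZVP//B3LYP-D3(BJ)/def2-SVP in the gas phase, in electronic energy, above the separated molecules.

Now take the kinds of energy in turn. Zero-point energy is the vibrational energy a molecule keeps even at absolute zero. Including it, the step has a 26.2 kcal/mol barrier at ωB97M-V/def2-TZVP//B3LYP-D3(BJ)/def2-SVP in the gas phase, in electronic energy with zero-point energy, above the separated molecules. Enthalpy comes next, with a 24.9 kcal/mol barrier at ωB97M-V/def2-TZVP//B3LYP-D3(BJ)/def2-SVP in the gas phase, in enthalpy, above the separated molecules. Free energy brings us to a 39.4 kcal/mol barrier at ωB97M-V/def2-TZVP//B3LYP-D3(BJ)/def2-SVP in the gas phase, in free energy (harmonic, 1 atm), above the separated molecules. Treating the low modes differently, the calculation arrives at a 39.8 kcal/mol barrier at ωB97M-V/def2-TZVP//B3LYP-D3(BJ)/def2-SVP in the gas phase, in free energy (low modes after Grimme, 1 atm), above the separated molecules. Changing the standard state gives a 37.6 kcal/mol barrier at ωB97M-V/def2-TZVP//B3LYP-D3(BJ)/def2-SVP in the gas phase, in free energy (harmonic, 1 M), above the separated molecules and a 37.9 kcal/mol barrier at ωB97M-V/def2-TZVP//B3LYP-D3(BJ)/def2-SVP in the gas phase, in free energy (low modes after Grimme, 1 M), above the separated molecules.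

Next, keep the structures and swap the method. In the calculation, with the saddle point and the minima on both sides kept as optimised at B3LYP-D3(BJ)/def2-SVP, the barrier in electronic energy above the separated molecules in the gas phase comes to 17.2 kcal/mol at B3LYP-D3(BJ)/def2-SVP, 25.4 kcal/mol at B3LYP/6-31G(d), 23.8 kcal/mol at M06-2X/def2-TZVP, 15.4 kcal/mol at PBE0-D3(BJ)/def2-SVP and 23.7 kcal/mol at ωB97M-V/def2-TZVP. Taking the geometry's own level as the base, going from B3LYP-D3(BJ)/def2-SVP to B3LYP/6-31G(d)//B3LYP-D3(BJ)/def2-SVP, in electronic energy in the gas phase, raises the barrier, counted from the separated molecules, by 8.2 kcal/mol. On that same base, going from B3LYP-D3(BJ)/def2-SVP to M06-2X/def2-TZVP//B3LYP-D3(BJ)/def2-SVP, in electronic energy in the gas phase, raises the barrier, counted from the separated molecules, by 6.6 kcal/mol. Third, going from B3LYP-D3(BJ)/def2-SVP to PBE0-D3(BJ)/def2-SVP//B3LYP-D3(BJ)/def2-SVP, in electronic energy in the gas phase, lowers the barrier, counted from the separated molecules, by 1.8 kcal/mol.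

Last comes the surrounding medium, with three continuum treatments to compare. Here, going from the gas phase to a conductor-like polarizable continuum model of acetonitrile at B3LYP-D3(BJ)/def2-SVP, in electronic energy, raises the barrier, counted from the separated molecules, by 1.8 kcal/mol. Beside that, going from the gas phase to the SMD (solvation model based on density) continuum model of acetonitrile at B3LYP-D3(BJ)/def2-SVP, in electronic energy, raises the barrier, counted from the separated molecules, by 1.7 kcal/mol. And going from the gas phase to the SMD (solvation model based on density) continuum model of toluene at B3LYP-D3(BJ)/def2-SVP, in electronic energy, raises the barrier, counted from the separated molecules, by 1.2 kcal/mol.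

Where does the step lead? The ring closure comes with a -24.2 kcal/mol reaction energy at B3LYP-D3(BJ)/def2-SVP in the gas phase, in electronic energy, between the minima at the two ends of the path. The step ends with a -26.4 kcal/mol reaction energy at ωB97M-V/def2-TZVP//B3LYP-D3(BJ)/def2-SVP in the gas phase, in electronic energy, between the minima at the two ends of the path.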